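Ring first: at the saddle point of `COC(=O)C[N+:6](=[CH2:9])[O-:4].CC(=O)O[CH:2]=[CH2:8]>>COC(=O)C[N:6]1[CH2:9][C@@H:2](OC(C)=O)[CH2:8][O:4]1` the reacting atoms form a ring of five atoms, namely C9, N6, O4, C8 and C2. The shape of that saddle point is exo, with acetoxy as the reference group.

As drawn, from left to right, this step is a 1,3-dipolar cycloaddition of a nitrone to an alkene.

Reading the left side: N6 carries a formal plus charge, holds O4 with its formal minus charge, is double-bonded to the methylene end C9, and has the ester group attached through a methylene link. In the other partner, C2 bears the acetoxy oxygen and is double-bonded to the methylene end C8. Now the right side. C9 is bonded to C2, and O4 is bonded to C8, so two bonds form: C9-C2 and O4-C8. C9-N6 drops to a single bond, and C2-C8 drops to a single bond. The formal charges are gone from the drawing. The product has a ring of five atoms, running N6, C9, C2, C8, O4 and back to N6, so the acetoxy-bearing carbon stands between C9 and C8 and has no bond to O4. The ester arm stays on N6.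

The saddle point and the minima on both sides were optimised at B3LYP-D3(BJ)/def2-SVP, and every other level in these notes is a single point on those structures. Open questions for later me: how high is the barrier at each level, what does each level say for the whole step, and how far does each barrier stand from the one at the level of the optimisation?

Barriers, then. Convention for these notes: Here the level is B3LYP-D3(BJ)/def2-SVP in the gas phase, energies are told in electronic energy and a barrier is measured from the separated molecules, save where something else is named. For this step, the calculation finds a barrier that comes to 6.4 kcal/mol in electronic energy above the separated molecules at B3LYP-D3(BJ)/def2-SVP in the gas phase. The first single point has a barrier that comes to 16.1 kcal/mol in electronic energy above the separated molecules at B3LYP/def2-SVP//B3LYP-D3(BJ)/def2-SVP in the gas phase. Next in line stands a barrier that comes to 15.2 kcal/mol in electronic energy above the separated molecules at B3LYP/6-31G(d)//B3LYP-D3(BJ)/def2-SVP in the gas phase. Then comes a barrier that comes to 8.3 kcal/mol in electronic energy above the separated molecules at M06-2X/6-31G(d)//B3LYP-D3(BJ)/def2-SVP in the gas phase. The last entry in my notes is a barrier that comes to 10.0 kcal/mol in electronic energy above the separated molecules at ωB97X-D/def2-SVP//B3LYP-D3(BJ)/def2-SVP in the gas phase.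

Now the whole step, from the two partners to the product, in the same order of levels. The optimisation level itself has a reaction energy of -34.0 kcal/mol in electronic energy between the separate, relaxed molecules of the two sides at B3LYP-D3(BJ)/def2-SVP in the gas phase. Next I write down a reaction energy of -27.3 kcal/mol in electronic energy between the separate, relaxed molecules of the two sides at B3LYP/def2-SVP//B3LYP-D3(BJ)/def2-SVP in the gas phase. After that stands a reaction energy of -29.5 kcal/mol in electronic energy between the separate, relaxed molecules of the two sides at B3LYP/6-31G(d)//B3LYP-D3(BJ)/def2-SVP in the gas phase. The third single point has a reaction energy of -44.6 kcal/mol in electronic energy between the separate, relaxed molecules of the two sides at M06-2X/6-31G(d)//B3LYP-D3(BJ)/def2-SVP in the gas phase. To close this group, there is a reaction energy of -40.4 kcal/mol in electronic energy between the separate, relaxed molecules of the two sides at ωB97X-D/def2-SVP//B3LYP-D3(BJ)/def2-SVP in the gas phase.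

Last question: the distance of each barrier from the optimisation level, level by level. To begin, set against B3LYP-D3(BJ)/def2-SVP, B3LYP/def2-SVP//B3LYP-D3(BJ)/def2-SVP raises the barrier, counted from the separated molecules, by 9.7 kcal/mol; both barriers are in electronic energy in the gas phase. Second, set against B3LYP-D3(BJ)/def2-SVP, B3LYP/6-31G(d)//B3LYP-D3(BJ)/def2-SVP raises the barrier, counted from the separated molecules, by 8.8 kcal/mol; both barriers are in electronic energy in the gas phase. Third, set against B3LYP-D3(BJ)/def2-SVP, M06-2X/6-31G(d)//B3LYP-D3(BJ)/def2-SVP raises the barrier, counted from the separated molecules, by 1.9 kcal/mol; both barriers are in electronic energy in the gas phase. And fourth, set against B3LYP-D3(BJ)/def2-SVP, ωB97X-D/def2-SVP//B3LYP-D3(BJ)/def2-SVP raises the barrier, counted from the separated molecules, by 3.6 kcal/mol; both barriers are in electronic energy in the gas phase.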